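Faced with `c1ccc([C:3]#[N+:8][S-:1])cc1.Brc1ccc([C:9]#[CH:4])cc1>>Brc1ccc(-[c:9]2[c:3](-c3ccccc3)[n:8][s:1][cH:4]2)cc1`, the forecaster thought of a five-membered ring closing. The step drawn here, read from left to right, is a 1,3-dipolar cycloaddition of a nitrile sulfide to an alkyne. Partner A is `[S-:1][N+:8]#[C:3]c1ccccc1`, which bears S1, C3 and N8, and partner B is `[CH:4]#[C:9]c1ccc(Br)cc1`, which bears C4 and C9.

I read the drawing before anything else. C3 carries the phenyl group. C9 carries the bromophenyl group. C4 is the terminal alkyne carbon and bears a hydrogen. S1 is bonded to N8, and N8 is bonded to C3. C3-C9 forms. S1-C4 forms. Those are my two new bonds.

Now I follow the forecaster's thinking. The forecaster reasoned that partner A was a high-energy dipole. It expected a small gap between the frontier orbitals of the two partners. It judged the effects of the two aryl groups to be small. From these points it inferred a figure for the barrier above the complex.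

I move on to the distances. The forecaster pictured both forming bonds as well stretched against their final lengths. It thought the large radius of sulfur should keep S1-C4 long. It guessed one distance for C3-C9 and one for S1-C4.

One question remains for the forecast, the look of the transition state. The forecaster argued that a strongly exothermic step and a reactive dipole should give a structure resembling the reactants. It pictured slight bending at the alkyne carbons and a dipole only slightly bent. It concluded that the transition state should be early.

Forecast done. Now the calculation. I take the energy and fix the convention before any figure. Unless something else is named, barriers are counted from the complex of the two partners and given in electronic energy, in the gas phase, at ωB97M-V/def2-TZVP//B3LYP-D3(BJ)/def2-SVP. The climb comes out as a 17.3 kcal/mol barrier above the complex of the two partners, in electronic energy at ωB97M-V/def2-TZVP//B3LYP-D3(BJ)/def2-SVP in the gas phase. The blind forecast of 10.0 kcal/mol for the barrier in electronic energy above the complex of the two partners at ωB97M-V/def2-TZVP//B3LYP-D3(BJ)/def2-SVP in the gas phase proved 7.3 kcal/mol too low. The other energy I need is a reaction energy of -76.8 kcal/mol between the minima at the two ends of the path, in electronic energy at ωB97M-V/def2-TZVP//B3LYP-D3(BJ)/def2-SVP in the gas phase.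

Now the structure. The transition state has a single imaginary frequency of 391i cm-1. Along the path the bonds change in one stage.

I take the carbon-carbon contact now. The optimised structure has a C3-C9 distance of 2.41 Å at the transition state. The forecast of 2.30 Å for C3-C9 proved 0.11 Å too short, which counts as a hit. The path ends with a C3-C9 distance of 1.45 Å at the product end of the path.

Sulfur's contact with C4 is my next stop. Computed, it comes to an S1-C4 distance of 2.48 Å at the transition state. The forecast of 2.45 Å for S1-C4 proved 0.03 Å too short, which counts as a hit. The path ends with an S1-C4 distance of 1.72 Å at the product end of the path.

Now the frontier orbitals of the separate partners. Partner A has the HOMO of partner A at -5.7 eV at B3LYP-D3(BJ)/def2-SVP and the LUMO of partner A at -1.9 eV at B3LYP-D3(BJ)/def2-SVP. Partner B has the HOMO of partner B at -6.5 eV at B3LYP-D3(BJ)/def2-SVP and the LUMO of partner B at -1.4 eV at B3LYP-D3(BJ)/def2-SVP. The gap from the HOMO of partner A to the LUMO of partner B at B3LYP-D3(BJ)/def2-SVP, 4.3 eV, is smaller than the gap from the HOMO of partner B to the LUMO of partner A at B3LYP-D3(BJ)/def2-SVP, 4.6 eV.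

Then charge. Bond orders are Wiberg bond orders in the IAO basis and charges are IAO charges, at B3LYP-D3(BJ)/def2-SVP. Partner A has given up 0.13 e of charge at the transition state, and partner B has taken up 0.13 e of charge at the transition state. S1 carries -0.10 e on S1 at the reactant end of the path and 0.09 e on S1 at the transition state.

My final question: how far have the bonds come? I find a C3-C9 bond order of 0.21 and an S1-C4 bond order of 0.34. The drawn triple bonds stand at a C3-N8 bond order of 2.18 and a C9-C4 bond order of 2.50. C3-C9 stands at 17% of its change in bond order, and S1-C4 stands at 27% of its change in bond order. On average the two forming bonds stand at 22% of their change in bond order. The blind forecast that the transition state would be early holds: the transition state is early.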